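`CCn1c(=O)c[c:1]([Br:3])[s+]1[O-].[Cu:4]<-1(<-[n]2c(-c3cc(cc[n]13)C(C)(C)C)cc(cc2)C(C)(C)C)[N:2]1CCCC1=O`

The organic partner, a bromoisothiazolone oxide, holds Br3 on C1, the ring carbon bonded to the sulfur that carries the oxide oxygen, in a five-membered ring with a carbonyl group and an ethyl group on nitrogen. With the copper amide complex it takes part in this step: `CCn1c(=O)c[c:1]([Br:3])[s+]1[O-].[Cu:4]<-1(<-[n]2c(-c3cc(cc[n]13)C(C)(C)C)cc(cc2)C(C)(C)C)[N:2]1CCCC1=O>>[Cu:4]<-1([N:2]2CCCC2=O)([Br:3])(<-[n]2ccc(C(C)(C)C)cc2-c2[n]1ccc(C(C)(C)C)c2)[c:1]1cc(n(CC)[s+]1[O-])=O`. What happens here is the cleavage of an aryl-halogen bond at a neutral copper complex, an oxidative addition. In the starting complex Cu4 holds di-tert-butylbipyridine and a deprotonated pyrrolidinone. N2 is the ring nitrogen of that five-membered lactam, and each pyridine ring of the bipyridine bears one tert-butyl group. The source of geometries and energies is OrbMol v2, a neural network potential. At the start the two molecules form a single complex. This is one step of the cycle, from a complex taken as formed. The aryl halide is not yet bound to Cu4 at the start, and its approach is part of the climb. By the drawing, Cu4-C1 and Cu4-Br3 form, and C1-Br3 breaks.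

The forecaster was given the drawing, the kind of step, the method and a note on the starting form, but no number. The forecaster judged Cu4 electron-rich, with two ring nitrogens and the strongly donating amide nitrogen on it, and it reasoned that the amide anion would drive the step by pushing density from filled metal orbitals into the antibonding orbital of C1-Br3. It placed the tert-butyl groups too far away to crowd the reaction site. It regarded C1 as an unusually good acceptor, an alkene carbon attached to the positively polarized sulfur-oxide centre and conjugated with the ring carbonyl, and it expected a barrier well below that of an ordinary aryl bromide. It allowed that weak contact of the sulfur-oxide oxygen with the metal or ligands might stabilize the start and offset part of that gain. It reasoned that copper resists giving up electrons and that the product is a crowded five-coordinate centre, and it therefore expected a real barrier. It judged the new copper-carbon bond strong, but expected the copper-bromine bond and the loss of the filled-shell configuration to limit the payoff, leaving the step slightly uphill. It pictured a fairly late, three-centre saddle point, with Cu4-C1 already near bonding length and C1-Br3 well stretched.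

OrbMol v2 imitates ωB97M-V/def2-TZVPD; a small network trained at this level on like steps corrected the electronic energies. All three points were computed with paired spins, as a singlet. The scale is gas-phase electronic energy, from the starting minimum. The step passes over a 25.2 kcal/mol barrier. Only one starting conformer and arrangement of the partners was followed. The second minimum sits 19.5 kcal/mol above the first. The guess of 19.0 kcal/mol for the barrier was 6.2 kcal/mol too low. The guess for end minus start, 3.0 kcal/mol, was 16.5 kcal/mol too low.

At the saddle point Cu4-Br3 is 2.38 Å, in the product form 2.32 Å. The angle C1-Cu4-Br3 is 61° at the saddle and 84° in the product form. At the saddle point the angle N2-Cu4-C1 is 96°, in the product form 89°. Cu4-N2 goes from 1.93 Å in the transition state to 1.90 Å in the product form. C1-Br3 is 1.86 Å in the reactant form, 2.23 Å at the saddle and 2.83 Å in the product form. For C1-Br3 in the transition state the guess stood at 2.22 Å, 0.01 Å too short. Cu4-C1 is 1.95 Å at the saddle point and 1.88 Å in the product form. On Cu4-C1 at the saddle the forecaster named 2.03 Å, which is 0.08 Å too long. One nitrogen of the chelating ligand is held only loosely by copper once this step has ended.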